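`C=C[C:1]#[N+:9][O-:3].CC[C:4]#[C:8]C(=O)OC`

Which bonds have to be made, and which broken, among C1, N9, O3, C4 and C8? Read them off the drawing: `C=C[C:1]#[N+:9][O-:3].CC[C:4]#[C:8]C(=O)OC>>C=C[c:1]1[n:9][o:3][c:4](CC)[c:8]1C(=O)OC`. The step drawn here, read from left to right, is a 1,3-dipolar cycloaddition of a nitrile oxide to an alkyne.

Take the left-hand molecule. What do you see? A chain of three atoms, C1, N9 and O3. C1 is joined to N9 by a triple bond, and N9 is joined to O3 by a single bond. N9 carries the formal positive charge and O3 the formal negative one. Beyond that chain, C1 bears a vinyl group, and the double bond of that group stands unchanged on both sides of the drawing.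

Now the second molecule, an alkyne with two different ends. C4 bears an ethyl group, C8 bears a methyl ester group through its carbonyl carbon, and C4 and C8 are joined by a triple bond.

Which ends meet? Two bonds form. The new bond C1-C8 joins the carbon of the nitrile oxide to the carbon with the ester group, and the new bond O3-C4 joins the oxygen to the carbon with the ethyl group. And what breaks? As drawn, no bond breaks outright. C1-N9 and C8-C4 are triple bonds on the left, and on the right each is a bond of the new ring between the same two atoms. At the saddle point the reacting atoms form a ring of five atoms.

What is new in the product? A five-membered ring of C1, N9, O3, C4 and C8 with no formal charges, in which C1 bears the vinyl group, C8 the ester group and C4 the ethyl group.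

In this class two molecules meet at the saddle point; level, geometries and harmonic frequencies: B3LYP-D3(BJ)/def2-SVP, gas phase; both barriers count from the separated molecules. Added here is the change in zero-point energy, the energy that a molecule's vibrations keep even at absolute zero. The barrier goes from 8.0 kcal/mol in electronic energy to 8.7 kcal/mol with zero-point energy: by +0.7 kcal/mol. Over 118 counted reactions of the class: a median of +0.6 kcal/mol, +0.3 kcal/mol to +1.0 kcal/mol for four in five. What to try on a further reaction of the class: add 0.6 kcal/mol, allow a margin of 0.4 kcal/mol; at least four cases in five stayed inside that. This reaction's own sum, 8.6 kcal/mol, misses the computed 8.7 kcal/mol by 0.1 kcal/mol: inside the margin.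

How often such an estimate holds was counted on some computed cases of the class; for further cases it may hold less often.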